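How far does the barrier of the step `Cl[C:7]([CH:6]=[CH2:8])=[CH2:1].c1coc(C[CH:2]=[O:9])c1>>Cl[C:7]1=[CH:6][CH2:8][O:9][C@H:2](Cc2ccco2)[CH2:1]1` differ from one level of theory to another on the same set of geometries?

The ring of atoms in which the bonds change runs through C1, C7, C6, C8, O9 and C2 at the saddle point, six atoms in all, and the transition state is endo. The molecule `[CH2:8]=[CH:6][C:7](=[CH2:1])Cl` holds the double bonds C1-C7 and C6-C8, joined by C7-C6, with the chlorine on C7. The molecule `[O:9]=[CH:2]Cc1ccco1` brings the carbonyl bond C2-O9, and C2 also carries a methylene group linked to a furan ring. Two bonds form, C1-C2 and C8-O9, and they close the ring of `Cl[C:7]1=[CH:6][CH2:8][O:9][C@H:2](Cc2ccco2)[CH2:1]1`. In the same step C1-C7 drops to a single bond, C6-C8 drops to a single bond, C2-O9 drops to a single bond, and C7-C6 rises to a double bond. The step drawn here, read from left to right, is a hetero-Diels-Alder reaction of a diene with a heterodienophile.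

The saddle point and the minima on both sides were optimised at B3LYP-D3(BJ)/def2-SVP, the geometry's own level, and every other level here is a single point on those geometries. Three questions remain open. What does going from the geometry's own level to each of the others do to the barrier? How high is the barrier at each level? And what reaction energy does each level give?

Energies are given in electronic energy at B3LYP-D3(BJ)/def2-SVP in the gas phase and a barrier is counted from the separated molecules, unless something else is named.

The levels are taken one functional after another. For the first of the four other levels, set against B3LYP-D3(BJ)/def2-SVP, B3LYP/6-31G(d)//B3LYP-D3(BJ)/def2-SVP raises the barrier, counted from the separated molecules, by 8.3 kcal/mol; both barriers are in electronic energy in the gas phase. The second has the geometry's own functional with another basis set, and set against B3LYP-D3(BJ)/def2-SVP, B3LYP-D3(BJ)/def2-TZVP//B3LYP-D3(BJ)/def2-SVP raises the barrier, counted from the separated molecules, by 3.6 kcal/mol; both barriers are in electronic energy in the gas phase. A new functional comes next, on the basis set of the level before it, and set against B3LYP-D3(BJ)/def2-SVP, M06-2X/def2-TZVP//B3LYP-D3(BJ)/def2-SVP raises the barrier, counted from the separated molecules, by 5.7 kcal/mol; both barriers are in electronic energy in the gas phase. The last of the four has the geometry's own basis set with yet another functional, and set against B3LYP-D3(BJ)/def2-SVP, ωB97X-D/def2-SVP//B3LYP-D3(BJ)/def2-SVP raises the barrier, counted from the separated molecules, by 3.6 kcal/mol; both barriers are in electronic energy in the gas phase.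

The barriers themselves come in the same order of levels. The starting point is a 16.6 kcal/mol barrier at B3LYP-D3(BJ)/def2-SVP in the gas phase, in electronic energy, above the separated molecules. The first of the four other levels yields a 24.9 kcal/mol barrier at B3LYP/6-31G(d)//B3LYP-D3(BJ)/def2-SVP in the gas phase, in electronic energy, above the separated molecules. For the second, the calculation arrives at a 20.2 kcal/mol barrier at B3LYP-D3(BJ)/def2-TZVP//B3LYP-D3(BJ)/def2-SVP in the gas phase, in electronic energy, above the separated molecules. The third brings a 22.3 kcal/mol barrier at M06-2X/def2-TZVP//B3LYP-D3(BJ)/def2-SVP in the gas phase, in electronic energy, above the separated molecules. The fourth comes to a 20.2 kcal/mol barrier at ωB97X-D/def2-SVP//B3LYP-D3(BJ)/def2-SVP in the gas phase, in electronic energy, above the separated molecules.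

Now the reaction energies, again level by level. The geometry's own level has a reaction energy of -29.3 kcal/mol at B3LYP-D3(BJ)/def2-SVP in the gas phase, in electronic energy, between the separate, relaxed molecules of the two sides. The first of the others yields a reaction energy of -24.4 kcal/mol at B3LYP/6-31G(d)//B3LYP-D3(BJ)/def2-SVP in the gas phase, in electronic energy, between the separate, relaxed molecules of the two sides. Next stands a reaction energy of -23.7 kcal/mol at B3LYP-D3(BJ)/def2-TZVP//B3LYP-D3(BJ)/def2-SVP in the gas phase, in electronic energy, between the separate, relaxed molecules of the two sides. The third brings a reaction energy of -31.1 kcal/mol at M06-2X/def2-TZVP//B3LYP-D3(BJ)/def2-SVP in the gas phase, in electronic energy, between the separate, relaxed molecules of the two sides. The fourth comes to a reaction energy of -35.2 kcal/mol at ωB97X-D/def2-SVP//B3LYP-D3(BJ)/def2-SVP in the gas phase, in electronic energy, between the separate, relaxed molecules of the two sides.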